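How high is the barrier for this loss of bromide, and how close can a forecast from the drawing alone come?

The forecaster could see the structures, the bonds that change, the level and the medium, and no number of the calculation. The reaction as drawn is `C1(Cc2n3cc(nc3sc2)-c2ccc(Br)cc2)=NN[C@H]([N:5](CCC[CH2:6][Br:2])C)S1>>c1cc(-c2cn3c(csc3n2)CC2S[C@@H]([N+:5]3(CCC[CH2:6]3)C)NN=2)ccc1Br.[Br-:2]`. In kind, the step is a displacement of bromide by an amine of the same chain, which closes a ring. In the reactant, N5 carries a methyl group, a four-carbon chain and a carbon of a ring that holds sulfur and nitrogen. The chain's terminal carbon C6 bears Br2. N5-C6 forms and C6-Br2 breaks. The main product is a cation with a new five-membered ring, and bromide is the second product.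

The forecaster reasoned that in the gas phase a neutral molecule turning into a cation and an anion must pay for that charge separation within the molecule. It expected that cost to push the barrier up. It reasoned that much charge should move to the leaving group before the energy turns over, and that the transition state should be late. Bromide as leaving group, a fairly electron-rich nitrogen and a five-membered ring closure should each lower the barrier. The forecaster expected electron withdrawal by the sulfur and second nitrogen on the neighbouring ring carbon to reduce the nucleophilicity of N5 slightly. It thought a weak stabilising contact from the hydrogen on the ring nitrogen to the departing bromide might offset this in part. It pictured C6-Br2 clearly stretched and N5-C6 fairly advanced at the transition state. The forecaster concluded with one figure for the barrier and one length for each changing bond.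

Now the energies. Behind geometries and energies stands OrbMol v2, which is a neural network potential. Gas-phase free energy (298 K and 1 atm, low modes treated after Grimme) is meant, measured from the minimum on the reactant side. The step carries a 6.0 kcal/mol reaction energy, from the first minimum to the last, the products lying together as an ion pair. The calculation arrives at a barrier of 23.0 kcal/mol. The blind guess of 24.0 kcal/mol for the barrier lies 1.0 kcal/mol over the calculated value. The path was followed from a single initial conformer.

Next come the two bonds, beginning with the pictures on either side. The reactant has C6-Br2 at 1.95 Å at the start of the path. The product has N5-C6 of length 1.52 Å at the product end of the path. GFN2-xTB gave the bond orders, of Wiberg's kind. The transition state carries N5-C6 with a bond order of 0.32 in the transition structure and C6-Br2 with a bond order of 0.54. Its geometry holds a C6-Br2 distance of 2.53 Å in the transition state. The guess of 2.55 Å for C6-Br2 is 0.02 Å longer than the calculated value. For the new bond, the computed saddle point has N5-C6 at 2.03 Å at the saddle. The guess of 2.05 Å for N5-C6 is 0.02 Å longer than the calculated value. The potential approximates ωB97M-V/def2-TZVPD. The reaction energy is uphill only because nothing solvates the ions in the gas phase: in a polar solvent such a ring closure runs downhill, to the ammonium salt.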